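Step to keep on file: `C[c:4]1[n:2][n:6][cH:8][n:5][n:7]1.C[C:11]#[C:9]Br>>C[C@:4]12[N:2]=[N:6][C@H:8]([N:5]=[N:7]1)[C:11](C)=[C:9]2Br`. The step drawn here, read from left to right, is a Diels-Alder reaction of an azine with an alkyne.

The bonds to make are C4-C9 and C8-C11; no bond is lost outright in the drawing. The left side has two molecules. The first, `C[c:4]1[n:2][n:6][cH:8][n:5][n:7]1`, is a six-membered ring of two carbons and four nitrogens, running C4, N2, N6, C8, N5, N7 and back to C4; C4 carries a methyl group and C8 a hydrogen. The second, `C[C:11]#[C:9]Br`, is an alkyne with a C9-C11 triple bond, bromine on C9 and a methyl group on C11. The right side has one molecule, `C[C:11]1=[C:9](Br)[C@:4]2(C)[N:7]=[N:5][C@H:8]1[N:6]=[N:2]2`, a bicycle with C4 and C8 as bridgeheads, linked by three two-atom bridges: N2 and N6, N5 and N7, C9 and C11. The bromine-bearing C9 is bonded to the methyl-bearing C4, and the methyl-bearing C11 to the hydrogen-bearing C8. C4-N2, C4-N7, N5-C8 and N6-C8 each drop to a single bond. N2-N6 and N5-N7 each rise to a double bond. C9-C11 is a double bond on the product side.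

One set of geometries, optimised at B3LYP-D3(BJ)/def2-SVP, serves both levels; by reaction energy is meant the difference between the separate, relaxed molecules of the two sides; the energies are electronic, in the gas phase. At M06-2X/def2-TZVP this step's reaction energy is -39.9 kcal/mol; at ωB97M-V/def2-TZVP it is -43.7 kcal/mol, a shift of -3.8 kcal/mol. Over 182 counted steps of this class, the median shift is -3.1 kcal/mol and eight of ten fall between -4.0 kcal/mol and -2.2 kcal/mol; among those counted, this step lies inside that span. For a further step of this class, take 3.1 kcal/mol off the value at M06-2X/def2-TZVP, and the result estimates that step's reaction energy at ωB97M-V/def2-TZVP, usually to within 0.9 kcal/mol, that span's farthest reach from its median; the margin tells how well the one level can stand in for the other in this class, not how accurate either is. Worked on this step, -39.9 kcal/mol less 3.1 kcal/mol makes -43.0 kcal/mol; the calculation at ωB97M-V/def2-TZVP has -43.7 kcal/mol, 0.7 kcal/mol away, inside the margin; if the 3.1 kcal/mol is left out, the gap comes to 3.8 kcal/mol.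

How often such an estimate holds was counted on some computed cases of the class; for further cases it may hold less often.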